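On seeing the structures, the forecaster thought of an open chain that should fold into a three-membered ring while a carbon group changes partners. The reaction is `[H]/N=[C:6]([C:2](=C)C)\[C:4](O)=[CH:5]\N>>[H]/N=[C:6]1/[C@:4](O)([C:2](=C)C)[C@H:5]1N`. In the reactant `[H]/N=[C:6]([C:2](=C)C)\[C:4](O)=[CH:5]\N`, C6 is the imine carbon; it carries the isopropenyl group through C2 and is bonded to C4. C4 bears the hydroxyl group and is double-bonded to C5, which bears the amino group. In the product `[H]/N=[C:6]1\[C@H:5](N)[C@@:4]1(O)[C:2](=C)C`, C6, C4 and C5 make up a three-membered ring, the imine on C6 is kept, and the isopropenyl group stands on C4. Three bonds are redrawn between the two structures. C6-C5 forms and gives the ring. C4-C2 forms, and C6-C2 breaks. The double bond C4-C5 drops to a single bond. The four reacting atoms C2, C4, C5 and C6 form a four-membered ring at the saddle point.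

The forecaster reasoned that ring closure would destroy the delocalisation of the open chain and would load the small ring with extra energy. It reasoned that the isopropenyl group would have to bridge C6 and C4 while the ring bond was only partly made. In the forecaster's view the amino and hydroxyl groups could help C4 and C5 tolerate positive charge, but it thought that this help could not make up for what was lost. The forecaster judged the product to be poorer in energy than the reactant, and it therefore expected a demanding barrier. It expected the breaking bond to be stretched beyond a normal single bond at the saddle point. The forming ring bond should, to the forecaster, have come in a good deal from the distance of the two carbons in the open chain. The forecaster concluded that both bonds would be changed to about the same degree and that the transition state would be central.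

Now to what the calculation gives, geometry before energy. The saddle point shows C4-C2 at 1.97 Å and C6-C5 at 1.69 Å and C6-C2 at 1.70 Å at the transition state. On the two bonds to C6: C6-C5 at the transition state, 1.69 Å, and C6-C2, 1.70 Å, are about the same. For what these distances mean as bonding, bond orders are Wiberg bond orders in the IAO basis and charges are IAO charges, at B3LYP-D3(BJ)/def2-SVP on the data set's geometries. The calculation gives a C6-C5 bond order of 0.65 at the transition state, a C6-C2 bond order of 0.63 and a C4-C2 bond order of 0.40. The former double bond shows a C4-C5 bond order of 1.06. Counted as shares of each bond's change, C6-C5 has made 65% of its change in bond order, and C6-C2 has made 38% of its change in bond order. By this measure the ring bond has changed more than the breaking bond, whereas the forecaster expected about the same degree of change. For the migrating group's new bond, C4-C2 has made 40% of its change in bond order. Over the whole set, the three forming and breaking bonds have made 48% of their change in bond order on average, and the calculation gives a synchronicity of 0.82 at the transition state. The charges on the reacting carbons come out as 0.17 e on C4 at the transition state and -0.02 e on C5.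

How high does this saddle point stand? For the energies, the level is B3LYP-D3/TZVP in the gas phase and the energies are given in electronic energy, unless something else is named; a barrier is counted from the reactant as the data set optimised it on its own. The saddle point and the energies, at B3LYP-D3/TZVP, come from the RGD1 data set, which assigned the saddle point to this reaction with a trained classifier and reports no path followed from it at a DFT level; ours, on the data set's geometries, are the bond orders and charges, at B3LYP-D3(BJ)/def2-SVP. The calculation gives a barrier of 107.3 kcal/mol in electronic energy at B3LYP-D3/TZVP in the gas phase (above the reactant as the data set optimised it on its own). Between the two sides it gives a reaction energy of 37.1 kcal/mol in electronic energy at B3LYP-D3/TZVP in the gas phase (between the molecules of the two sides, each as the data set optimised it on its own). For the way back it gives a reverse barrier of 70.2 kcal/mol in electronic energy at B3LYP-D3/TZVP in the gas phase (above the product as the data set optimised it on its own).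

That leaves the four items of the forecast, one at a time. On the ring bond: the blind forecast of 1.92 Å for C6-C5 at the transition state was 0.23 Å too long. On the bond that the isopropenyl group gives up: the forecast of 2.10 Å for C6-C2 was 0.40 Å too long. On the character of the saddle point: the blind forecast that the transition state would be central holds: this is a central transition state. On the height of the climb: the blind forecast of 52.0 kcal/mol for the barrier in electronic energy at B3LYP-D3/TZVP in the gas phase (above the reactant as the data set optimised it on its own) was 55.3 kcal/mol too low.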